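`O=c1o[cH:2][c:8](-c2ccccc2)[cH:7][cH:4]1.[CH:3]#[CH:9]>>O=C1O[C@H:2]2[C:8](c3ccccc3)=[CH:7][C@@H:4]1[CH:3]=[CH:9]2`

`O=c1o[cH:2][c:8](-c2ccccc2)[cH:7][cH:4]1.OC[C:3]#[CH:9]>>O=C1O[C@@H:2]2[C:8](c3ccccc3)=[CH:7][C@H:4]1[C:3](CO)=[CH:9]2`

The pair shown is made of two reactions of a single class: from left to right as drawn, a Diels-Alder reaction of a 2-pyrone with an alkyne each time.

The one change between the two reactions is the group on C3 of the alkyne: a hydrogen in the hydrogen member, a hydroxymethyl group in the hydroxymethyl member. On the left-hand side of each reaction stand two molecules: the pyrone, with a phenyl group on C8, and the alkyne, with its triple bond between C3 and C9. The pyrone ring runs from the carbonyl carbon through the ring oxygen to C2, C8, C7 and C4, and back to the carbonyl carbon. On the right-hand side stands one molecule, a bridged bicyclic lactone. It has two new bonds, C4-C3 and C2-C9, and these close a six-membered carbon ring made up of C2, C8, C7, C4, C3 and C9. The ring oxygen and the carbonyl carbon now form a bridge between C2 and C4. Written with alternating bonds, the pyrone has double bonds at C8-C2 and C4-C7. Each of these drops to a single bond on the right-hand side, and C7-C8 rises to a double bond. C3-C9 is a triple bond on the left-hand side and a double bond on the right-hand side. The changed group stands directly on an atom whose bonds change: on the left-hand side on an alkyne carbon, on the right-hand side on the carbon that holds the new bond to C4.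

Lower means more negative or less positive, and a lower member is named only where the two differ by more than 1.0 kcal/mol; for both members the reaction energy is taken between the separate, relaxed molecules of the two sides, right-hand side less left-hand side; neither the level nor the medium changes: each number is a reaction energy at B3LYP-D3(BJ)/def2-SVP in the gas phase; the same structures, optimised at B3LYP-D3(BJ)/def2-SVP, are used for both kinds of energy, and the harmonic frequencies come from that level; the zero-point-corrected energy of a molecule is its electronic energy together with what its harmonic vibrations hold at absolute zero.

In electronic energy the hydrogen member shows a reaction energy of -40.3 kcal/mol, the hydroxymethyl member one of -42.0 kcal/mol; the hydroxymethyl member's reaction energy is the lower of the two, by 1.7 kcal/mol.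

The hydrogen member's reaction energy in the zero-point-corrected energy amounts to -35.3 kcal/mol, the hydroxymethyl member's to -37.6 kcal/mol; the two differ by 2.3 kcal/mol, with the hydroxymethyl member the lower.

The difference, the hydroxymethyl member's reaction energy less the hydrogen member's, is what a formal exchange would cost or give: the hydroxymethyl member's reaction forwards together with the hydrogen member's backwards.

From electronic energy to the zero-point-corrected energy, +5.0 kcal/mol is the shift of the hydrogen member's reaction energy and +4.4 kcal/mol that of the hydroxymethyl member's; the difference was -1.7 kcal/mol and becomes -2.3 kcal/mol: a change of 0.6 kcal/mol.

Within the class (533 counted pairs from 315 reactions), a pair's difference changes by a median of 0.2 kcal/mol, against 4.2 kcal/mol for a reaction energy alone, both as sizes; in eight pairs out of ten the change is 0.6 kcal/mol or less; of 414 pairs with a lower member in electronic energy, that member is still the lower in the zero-point-corrected energy in 393, the other one in none, and the call is too close in 21; this pair is part of that count.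

If the pair is a new one of this class, take the difference in the zero-point-corrected energy to be its value in electronic energy: within 0.6 kcal/mol of that value eight times out of ten; the lower member stays the lower in 393 of 414 pairs that can be ranked; for a single reaction energy the median shift is 4.2 kcal/mol, two times the difference's 0.2 kcal/mol or more; the accuracy of the harmonic treatment is not what these counts test.

Carried over unchanged, this pair's difference would be off by 0.6 kcal/mol, within the 0.6 kcal/mol allowed; the ranking is the same both times: the hydroxymethyl member lies lower in electronic energy and in the zero-point-corrected energy.

How often such an estimate holds was counted on some computed cases of the class; for further cases it may hold less often.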